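Three bonds concern me in `C[B:8](C)[O:2][C:1](c1ccco1)=[CH2:7].[CH2:9]=[O:3]>>C[B:8](C)[O:3][CH2:9][CH2:7][C:1](c1ccco1)=[O:2]`: C7-C9 and B8-O3 have to form, and O2-B8 has to break. As drawn, from left to right, this step is an aldol addition of a boron enolate to an aldehyde over a ring of six in which boron passes from the enolate's oxygen to the aldehyde's. Partner A is `[CH2:7]=[C:1]([O:2][B:8](C)C)c1ccco1`, which bears C1, O2, C7 and B8, and partner B is `[CH2:9]=[O:3]`, which bears O3 and C9.

Now I look at the neighbours of the reacting atoms. C1 carries the furan ring, O2 and C7. B8 carries two methyl groups. C7 is a methylene end, and C9 is one too. The drawing also shifts the double bonds: C1-O2 rises to a double bond, while C7-C1 and O3-C9 each drop to a single bond. I trace the ring next, from C1 through O2, B8, O3, C9 and C7 and back to C1. That makes six atoms, and at the transition state they form a chair.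

So I have my questions. Which partner gives electrons to the other? How far has each bond come at the saddle point? How high is the climb, and where does the step end?

I take the electrons now, starting with the frontier orbitals. The gap from the HOMO of partner B to the LUMO of partner A at B3LYP-D3(BJ)/def2-SVP, 6.4 eV, is larger than the gap from the HOMO of partner A to the LUMO of partner B at B3LYP-D3(BJ)/def2-SVP, 4.7 eV. The charges are IAO charges and the bond orders are of Wiberg's kind, in the IAO basis, at B3LYP-D3(BJ)/def2-SVP. Which way does charge actually move on the path to the saddle point? Partner B has given up 0.20 e of charge at the transition state, and partner A has taken up 0.20 e of charge at the transition state. I want to see this at the atoms that meet boron's new partner. The aldehyde oxygen shows -0.34 e on O3 at the reactant end of the path, then -0.24 e on O3 at the transition state. Boron shows 0.43 e on B8 at the reactant end of the path, then 0.36 e on B8 at the transition state.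

Now the geometry. The saddle point has a single imaginary frequency of 102i cm-1. Which bond carries that motion? Of the stretching of the three forming and breaking bonds in the imaginary mode, C7-C9 makes up 72%. The optimised structure has lengths of 2.75 Å for C7-C9 and 1.72 Å for B8-O3 and 1.46 Å for O2-B8 at the transition state. For scale, I take C7-C9 measuring 1.52 Å and B8-O3 measuring 1.37 Å at the product end of the path, and O2-B8 measuring 1.38 Å at the reactant end of the path.

Lengths alone leave me short of a measure of progress, so I turn to the bond orders. C7-C9 stands at 11% of its change in bond order at the transition state. B8-O3 stands at 40% of its change in bond order. O2-B8 stands at 23% of its change in bond order. I compare the two new bonds directly. The bond order of C7-C9 at the transition state, 0.11, is smaller than that of B8-O3, 0.52. B8-O3 is further along than C7-C9 at the transition state.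

Where does this put the saddle point between the two ends? The three forming and breaking bonds have made 25% of their change in bond order on average at the transition state, and the transition state is early.

That leaves the energies. Unless something else is named, an energy here is an electronic energy at ωB97M-V/def2-TZVP on geometries from B3LYP-D3(BJ)/def2-SVP in the gas phase and a barrier is counted from the complex of the two partners. The climb comes out as a 4.9 kcal/mol barrier above the complex of the two partners, in electronic energy at ωB97M-V/def2-TZVP//B3LYP-D3(BJ)/def2-SVP in the gas phase. I finish at the far end of the path, and there the calculation has a reaction energy that comes to -29.7 kcal/mol between the minima at the two ends of the path, in electronic energy at ωB97M-V/def2-TZVP//B3LYP-D3(BJ)/def2-SVP in the gas phase.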